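`CC[N:4]=[N+:2]=[N-:6].FC(F)(F)OC[C:9]#[CH:8]>>CC[n:4]1[n:2][n:6][c:9](COC(F)(F)F)[cH:8]1`

`CC[N:4]=[N+:2]=[N-:6].CCCC[C:9]#[CH:8]>>CCCC[c:9]1[n:6][n:2][n:4](CC)[cH:8]1`

Taken from left to right as drawn, the one reaction is a 1,3-dipolar cycloaddition of an azide to an alkyne and so is the other.

A single group separates the two reactions: the trifluoromethoxy member has a trifluoromethoxy group where the propyl member has a propyl group. On the left-hand side of each reaction stand two molecules. One is ethyl azide, the same in both members, with the nitrogen chain N4, N2, N6 and the ethyl group on N4. The other is a terminal alkyne with the triple bond C8-C9, a hydrogen on C8 and a methylene carbon on C9; that methylene carbon bears the changed group. On the right-hand side of each reaction stands one molecule, with a five-membered ring of N4, N2, N6, C9 and C8. The right-hand side has two bonds that the left-hand side has not: N4-C8 and N6-C9 form. No bond is gone. C8-C9 is a triple bond on the left-hand side and a ring bond on the right-hand side; N4-N2 and N2-N6 are drawn double on the left-hand side and are ring bonds on the right-hand side. The changed group stands one carbon away from C9 on both sides, with the methylene carbon between it and C9.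

Neither the kind of energy nor the medium changes: each number is an electronic reaction energy in the gas phase; the four numbers rest on the structures optimised at B3LYP-D3(BJ)/def2-SVP; reaction energies are ranked with their signs, the more negative being the lower, and not ranked at 1.0 kcal/mol or less apart; both reaction energies are defined alike: the difference between the separate, relaxed molecules of the two sides, with the left-hand side subtracted.

At B3LYP/def2-SVP, -73.5 kcal/mol is computed as the reaction energy of the trifluoromethoxy member, -69.4 kcal/mol as that of the propyl member; the two differ by 4.1 kcal/mol, with the trifluoromethoxy member the lower.

At B3LYP-D3(BJ)/def2-SVP the trifluoromethoxy member shows a reaction energy of -78.8 kcal/mol, the propyl member one of -74.9 kcal/mol; the trifluoromethoxy member's reaction energy is the lower of the two, by 3.9 kcal/mol.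

The difference, the propyl member's reaction energy less the trifluoromethoxy member's, is itself a reaction energy: that of a formal exchange, the propyl member's reaction run forwards and the trifluoromethoxy member's run backwards.

Between B3LYP/def2-SVP and B3LYP-D3(BJ)/def2-SVP the shifts in reaction energy are -5.3 kcal/mol for the trifluoromethoxy member, -5.5 kcal/mol for the propyl member; with its sign, the difference is +4.1 kcal/mol before and +3.9 kcal/mol after the change, 0.2 kcal/mol apart.

The count for this class covers 420 pairs built from 327 reactions: this change of level shifts a reaction energy by 6.4 kcal/mol and the difference within a pair by 0.5 kcal/mol, median sizes; in eight pairs out of ten the difference changes by at most 1.0 kcal/mol; of 267 pairs with a lower member at B3LYP/def2-SVP, that member is still the lower at B3LYP-D3(BJ)/def2-SVP in 229, the other one in 3, and the call is too close in 35; this pair is part of that count.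

If the pair is a new one of this class, the difference at B3LYP/def2-SVP serves as the estimate at B3LYP-D3(BJ)/def2-SVP, to within 1.0 kcal/mol eight times out of ten; the lower member stays the lower in 229 of 267 pairs that can be ranked; single reaction energies are shifted at least twice as much, 6.4 kcal/mol against 0.5 kcal/mol in the median; whether either level is right in itself, these counts do not say.

For this pair the rule is off by 0.2 kcal/mol, a miss within the 1.0 kcal/mol that covers eight pairs in ten; the ranking is the same both times: the trifluoromethoxy member lies lower at B3LYP/def2-SVP and at B3LYP-D3(BJ)/def2-SVP.

How often such an estimate holds was counted on some computed cases of the class; for further cases it may hold less often.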